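On seeing `[H]/[N:8]=[N:1]\C.C[CH:4](C)[CH3:6]>>C[C:4](C)=[CH2:6].C[NH:1][NH2:8]`, the forecaster pictured one cyclic double hydrogen transfer in a single concerted event. Partner A is `C[CH:4](C)[CH3:6]`, which bears H6, C4, C6 and H4, and partner B is `[H]/[N:8]=[N:1]\C`, which bears N1 and N8. C4 bears two methyl groups, H4 and C6, and C6 bears H6. N1 bears a methyl group and N8 bears a hydrogen of its own. H4 must leave C4 for N1, and H6 must leave C6 for N8. The two new bonds are N1-H4 and N8-H6, and the two bonds that break are H4-C4 and H6-C6. In the same step C4-C6 rises to a double bond and N1-N8 drops to a single bond. The reacting atoms form a ring of six atoms: N1, H4, C4, C6, H6 and N8.

The forecaster reasoned that two strong carbon-hydrogen bonds would be spent on two weaker nitrogen-hydrogen bonds. It judged that the changes at C4-C6 and N1-N8 should roughly cancel. It expected the step to be close to thermoneutral or somewhat uphill. The forecaster thought that the tertiary hydrogen on C4 should come away a little more easily. It reasoned that partner A should remain a poor hydrogen donor. The forecaster argued that the ring would require both carbon-hydrogen bonds to be stretched at once. From these thoughts the forecaster inferred a figure for the barrier. The forecaster assumed a synchronous transfer that would leave each hydrogen near the middle of its crossing. It expected partial bonds of comparable strength. The forecaster guessed a length for the forming N1-H4 bond and another for the breaking H6-C6 bond. The forecaster concluded that the transition state should be central.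

Now to the computed structure. The calculation finds a single imaginary frequency of 1257i cm-1, and the path has a single stage. Take H4, the hydrogen on its way from C4 to N1. The optimised structure has an N1-H4 distance of 1.16 Å at the transition state. The forecast of 1.25 Å for N1-H4 is 0.09 Å longer than the calculated value and counts as a hit. Now the other hydrogen, the one that leaves C6 for N8. Its bond to carbon opens the path with an H6-C6 distance of 1.10 Å at the reactant end of the path and stands at an H6-C6 distance of 1.29 Å at the transition state. The forecast of 1.40 Å for H6-C6 is 0.11 Å longer than the calculated value. The two other distances around the ring are an N8-H6 distance of 1.40 Å and an H4-C4 distance of 1.50 Å.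

Lengths are one yardstick, and bond orders are another. For that second yardstick, by bond order is meant the Wiberg bond order in the IAO basis, by charge the IAO charge, at B3LYP-D3(BJ)/def2-SVP. Around H4, N1-H4 has made 68% of its change in bond order at the transition state, and H4-C4 has made 69% of its change in bond order. Around H6, N8-H6 has made 41% of its change in bond order, and H6-C6 has made 43% of its change in bond order. With H4 further across than H6, the transfer is less synchronous, and the partial bonds less alike in strength, than the forecaster expected. The carbon pair and the nitrogen pair show C4-C6 with a bond order of 1.27 and N1-N8 with a bond order of 1.32. The four forming and breaking bonds have made 55% of their change in bond order on average, with a synchronicity of 0.84 at the transition state. The blind forecast that the transition state would be central holds: the saddle point is central.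

Next comes the charge between the two molecules: partner A has given up 0.24 e of charge at the transition state, and partner B has taken up 0.24 e of charge at the transition state. At N8 the charge is -0.22 e on N8 at the reactant end of the path and -0.36 e on N8 at the transition state. On the orbitals of the two partners, the gap from the HOMO of partner B to the LUMO of partner A at B3LYP-D3(BJ)/def2-SVP, 7.8 eV, is larger than the gap from the HOMO of partner A to the LUMO of partner B at B3LYP-D3(BJ)/def2-SVP, 7.5 eV.

What remains is the energy of the climb. The level is ωB97M-V/def2-TZVP//B3LYP-D3(BJ)/def2-SVP in the gas phase and the energies are given in electronic energy, unless something else is named; a barrier is counted from the separated molecules. Between the two sides of the equation lies a reaction energy of 4.0 kcal/mol in electronic energy between the separate, relaxed molecules of the two sides at ωB97M-V/def2-TZVP//B3LYP-D3(BJ)/def2-SVP in the gas phase. The barrier can be split into what each partner pays to change shape and what the two get back from each other. The electronic distortion energy of partner B at B3LYP-D3(BJ)/def2-SVP in the gas phase, 9.3 kcal/mol, is smaller than that of partner A, 56.1 kcal/mol. The 56.1 kcal/mol of electronic energy to distort partner A, the 9.3 kcal/mol of electronic energy to distort partner B and the electronic interaction energy of -27.9 kcal/mol between them add up to the barrier of 37.5 kcal/mol in electronic energy above the separated molecules at B3LYP-D3(BJ)/def2-SVP in the gas phase. The headline figure for the climb is a barrier of 49.3 kcal/mol in electronic energy above the separated molecules at ωB97M-V/def2-TZVP//B3LYP-D3(BJ)/def2-SVP in the gas phase. The blind forecast of 50.0 kcal/mol for the barrier in electronic energy above the separated molecules at ωB97M-V/def2-TZVP//B3LYP-D3(BJ)/def2-SVP in the gas phase lies 0.7 kcal/mol over the calculated value and counts as a hit.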